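`CO/[CH:2]=[CH:6]/[CH:7]=[O:5].C[C:9](C)=[CH2:1]`

Let us start with what the drawing gives us. In the first molecule the methoxy group sits on C2, C2 is double-bonded to C6, and C7 is the aldehyde carbon with O5 as its oxygen. In the second molecule C9 bears two methyl groups, and C1 is the bare methylene end.

Here is the step as drawn: `CO/[CH:2]=[CH:6]/[CH:7]=[O:5].C[C:9](C)=[CH2:1]>>CO[C@@H:2]1[CH:6]=[CH:7][O:5][CH2:1][C:9]1(C)C`.

We mark the changes on the board. C2-C9 forms, and O5-C1 forms. C6-C7 rises to a double bond. C2-C6 drops to a single bond, C7-O5 drops to a single bond, and C9-C1 drops to a single bond. The product as drawn holds a six-membered ring.

The step drawn here, read from left to right, is a hetero-Diels-Alder reaction of a heterodiene with an alkene.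

What would one expect from these structures alone? The forecaster judged the electronic match between the two molecules to be poor. It argued that a polar route would leave positive charge on a primary carbon if C2-C9 formed first. It reasoned that oxygen would have to act as a nucleophile if O5-C1 formed first. The forecaster thought that the methoxy group on C2 would blunt the electrophilicity of the heterodiene. The forecaster expected the two methyl groups on C9 to add to the climb. The forecaster reasoned that C2-C9 would change before O5-C1 because C2 should carry the larger frontier coefficient. Only limited charge separation should arise, and the transition state should then sit midway. The path should then run in one stage with no plateau.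

Now we turn to the calculation. What follows is electronic energy at B3LYP-D3(BJ)/def2-SVP in the gas phase, with each barrier counted from the complex of the two partners, wherever nothing else is named. By bond order is meant the Wiberg bond order in the IAO basis.

Let us keep our eyes on C2-C9 and O5-C1: at 25% of the stretch of the path in which the bonds change, the electronic energy at B3LYP-D3(BJ)/def2-SVP in the gas phase is 20.9 kcal/mol above the complex of the two partners, with C2-C9 at 2.43 Å (bond order 0.12), O5-C1 at 2.20 Å (0.13).

Where does the transition state lie? The transition state comes at 55% of the stretch of the path in which the bonds change. The blind forecast that the transition state would be central holds: early or late is judged here by the bond orders: on average the two forming bonds have come 47% of their way at the transition state (early under 40%, late over 60%), which makes it central; the place on the way, in per cent of the stretch, is a second measure.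

How high is the climb? The calculation gives a barrier of 35.3 kcal/mol in electronic energy above the complex of the two partners at ωB97M-V/def2-TZVP//B3LYP-D3(BJ)/def2-SVP in the gas phase. Beside it stands the path's own value, a barrier of 31.0 kcal/mol in electronic energy above the complex of the two partners at B3LYP-D3(BJ)/def2-SVP in the gas phase. The blind forecast of 27.0 kcal/mol for the barrier in electronic energy above the complex of the two partners at B3LYP-D3(BJ)/def2-SVP in the gas phase was 4.0 kcal/mol too low.

How do the two new bonds compare at the saddle? At the transition state, O5-C1 and C2-C9 are about equally far along. Across the stretch, C2-C9 has made half of its change by 58% of the stretch of the path in which the bonds change, and O5-C1 has made half of its change by 57% of that stretch. On the sequence of the two bonds, the blind forecast that C2-C9 would change before O5-C1 along the path stays open: the calculation does not settle it.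

Now we return to C2-C9 and O5-C1: at 76% of the stretch of the path in which the bonds change, the electronic energy at B3LYP-D3(BJ)/def2-SVP in the gas phase is 22.5 kcal/mol above the complex of the two partners, with C2-C9 at 1.90 Å (bond order 0.72), O5-C1 at 1.73 Å (0.73).

The point at 76% of that stretch is not the path's end: its energy stands 34.9 kcal/mol above the minimum at the product end of the path. The step comes out with a reaction energy of -12.4 kcal/mol in electronic energy between the minima at the two ends of the path at B3LYP-D3(BJ)/def2-SVP in the gas phase.

And the shape of the path as a whole? The blind forecast that the path would run in one stage holds: the path has a single stage.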